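`O=[CH:2][O:6][CH2:3][C:9]#[CH:8]`

What has to be made and what has to be broken? One bond forms, C8-H2. Two bonds break, C2-H2 and O6-C3. That is read straight off the labelled reaction, `O=[CH:2][O:6][CH2:3][C:9]#[CH:8]>>[CH2:8]=[C:9]=[CH2:3].O=[C:2]=[O:6]`.

The reactant `O=[CH:2][O:6][CH2:3][C:9]#[CH:8]` is a formate ester. H2 sits on the formyl carbon C2, C2 is bonded to O6, O6 to the methylene carbon C3, C3 to C9, and C9 is triply bonded to the terminal carbon C8. Count the atoms from H2 round to C8: H2, C2, O6, C3, C9, C8. When H2 reaches C8, a ring of six atoms is closed, and that is the ring of reacting atoms in the transition state. The products are `[CH2:8]=[C:9]=[CH2:3]` and `O=[C:2]=[O:6]`. In the drawn structures C2-O6 rises to a double bond, C3-C9 rises to a double bond, and C9-C8 drops to a double bond.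

The drawing tells nothing beyond this. What remains to be known? Does the path have an intermediate on it? Where on the path does the transition state lie? How far has each of the three bonds come there? And how high is the top?

A sceptic wants the conventions fixed ahead of any figure. For the bonds, bond orders are Wiberg bond orders in the IAO basis. For the heights, energies are given in electronic energy at B3LYP-D3(BJ)/def2-SVP in the gas phase, unless something else is named, and a barrier is counted from the minimum at the reactant end of the path.

On the matter of an intermediate, the path runs in one stage.

Now to the top of the path. What has to be looked at there is H2 between its two carbons, and the link from O6 to C3. The calculation gives this much: 47% into the stretch of the path in which the bonds change, the electronic energy at B3LYP-D3(BJ)/def2-SVP in the gas phase stands at 42.1 kcal/mol above the minimum at the reactant end of the path; C8-H2 is 1.40 Å long (bond order 0.39), C2-H2 is 1.29 Å long (0.53), O6-C3 is 1.81 Å long (0.52). For its place, the transition state lies at 47% of the stretch of the path in which the bonds change, and judged by how far the bond changes have come, the transition state is central.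

Which of the changes has come further at this point? For one pair the calculation gives a verdict: O6-C3 and C8-H2 are about equally far along at the transition state. As to where each bond passes its midpoint, C8-H2 is half changed at 50% of the stretch of the path in which the bonds change, C2-H2 is half changed at 51% of that stretch, and O6-C3 is half changed at 51% of that stretch.

Beyond the top, the thing to check is where H2 now stands and what is left between O6 and C3. According to the calculation, 75% into the stretch of the path in which the bonds change, the electronic energy at B3LYP-D3(BJ)/def2-SVP in the gas phase stands at 25.8 kcal/mol above the minimum at the reactant end of the path; C8-H2 is 1.13 Å long (bond order 0.81), C2-H2 is 1.70 Å long (0.12), O6-C3 is 1.98 Å long (0.17).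

Last, the height. Does one figure suffice, or is a second method to be heard as well? The path's own top gives a barrier of 42.1 kcal/mol in electronic energy above the minimum at the reactant end of the path at B3LYP-D3(BJ)/def2-SVP in the gas phase. On the same geometry, the second method gives a barrier of 49.8 kcal/mol in electronic energy above the minimum at the reactant end of the path at ωB97M-V/def2-TZVP//B3LYP-D3(BJ)/def2-SVP in the gas phase.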